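Start with what the drawing alone shows, and take nothing else on trust. The full reaction is `[F-:9].CC(C)[CH2:1][N+:7](C)(C)C>>CC(C)[CH2:1][F:9].C[N:7](C)C`. One partner is a bare fluoride ion, `[F-:9]`, with a formal negative charge on F9. The other is a quaternary ammonium cation, `CC(C)[CH2:1][N+:7](C)(C)C`. Its nitrogen N7 bears the formal positive charge and four carbon substituents: three methyl groups and the methylene carbon C1. C1 in turn carries two hydrogens and is joined to a carbon that holds two methyl groups, so the chain on this side of the nitrogen is an isobutyl group.

The products fix what has to happen. In `CC(C)[CH2:1][F:9]` the fluorine is attached to C1, and `C[N:7](C)C` is a neutral amine with only its three methyl groups. Two bonds change: F9-C1 forms and C1-N7 breaks. Both formal charges are gone on the product side.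

What remains open? How many stages does the path have? Where on it does the transition state lie? How high is it? And where do the three atoms of interest stand near either end of the stretch in which the bonds change? None of this can be read from a drawing, so each question needs a number.

Two conventions come ahead of any number. On the energies: unless something else is named, an energy here is an electronic energy at B3LYP-D3(BJ)/ma-def2-SVP (with p functions on hydrogen) in a conductor-like polarizable continuum model of acetonitrile, and a barrier is counted from the complex of the two partners; the geometries were optimised in that medium too. On the electronic measures: the bond orders are of Wiberg's kind, in the IAO basis and the charges are IAO charges.

Begin at the reactant end and look at the distance from the fluoride to the methylene carbon, and at the bond from that carbon to the nitrogen. In the calculation, at 3% of the stretch of the path in which the bonds change the electronic energy at B3LYP-D3(BJ)/ma-def2-SVP (with p functions on hydrogen) in a conductor-like polarizable continuum model of acetonitrile is 13.0 kcal/mol above the complex of the two partners, with F9-C1 at 2.43 Å (bond order 0.04), C1-N7 at 1.64 Å (0.84).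

How is the path between the two ends shaped? The computed profile settles that: the path runs in one stage.

Where, then, is the top? According to the same profile, the transition state lies at 53% of the stretch of the path in which the bonds change. A sceptic wants a second way of placing it, one that looks at the bonds themselves, and here judged by how far the bond changes have come, the transition state is central.

How far along does each bond reach its midpoint? For the new bond, F9-C1 is half changed at 60% of the stretch of the path in which the bonds change. For the old one, C1-N7 is half changed at 46% of that stretch.

How high is the top? The path's own level yields a barrier in electronic energy above the complex of the two partners at B3LYP-D3(BJ)/ma-def2-SVP (with p functions on hydrogen) in a conductor-like polarizable continuum model of acetonitrile that comes to 29.6 kcal/mol. Does one functional deserve to be believed alone? A single-point check on the same geometries returns a barrier in electronic energy above the complex of the two partners at ωB97M-V/def2-TZVP//B3LYP-D3(BJ)/ma-def2-SVP (with p functions on hydrogen) in a conductor-like polarizable continuum model of acetonitrile that comes to 30.2 kcal/mol.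

Last, go to the product end and look at the same two distances again, now asking what is left between carbon and nitrogen and what the fluorine has made of its contact. There, at 97% of the stretch of the path in which the bonds change the electronic energy at B3LYP-D3(BJ)/ma-def2-SVP (with p functions on hydrogen) in a conductor-like polarizable continuum model of acetonitrile is 14.7 kcal/mol above the complex of the two partners, with F9-C1 at 1.48 Å (bond order 0.77), C1-N7 at 2.54 Å (0.05).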